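`COC[C:1]#[N+:5][N-:7][C:3](C)=[C:8](C)[CH3:4]`

The bond to be made is H4-C1 and the bond to be broken is H4-C4 in `COC[C:1]#[N+:5][N-:7][C:3](C)=[C:8](C)[CH3:4]>>COC/[CH:1]=[N:5]/[N:7]=[C:3](/C)[C:8](C)=[CH2:4]`. The step drawn here, read from left to right, is a [1,6] shift of hydrogen from a methyl group, cis to the dipole on the far carbon of the vinyl group, to the nitrile carbon of an N-vinyl nitrile imine, giving an azine. This shift is one of two rival steps of this nitrile imine, and this calculation does not show it to beat the other, ring closure to a 4H-pyrazole.

On the left stands the nitrile imine `COC[C:1]#[N+:5][N-:7][C:3](C)=[C:8](C)[CH3:4]`. Its C1 carries a methoxymethyl group, bears no hydrogen as drawn, and has a triple bond to N5. N5 bears the positive formal charge and N7 the negative one. N7 is bonded to C3, which carries a methyl group and has a double bond to C8. Beside C3, the carbon C8 carries two methyl groups, and one of them is C4, with H4 among its three hydrogens. The chain from C4 through C8, C3, N7 and N5 to C1 counts six heavy atoms, and neither side of the drawing has a ring. On the right stands the azine `[CH2:4]=[C:8](C)/[C:3](C)=[N:7]\[N:5]=[CH:1]\COC`, drawn with no formal charges. Here C1 carries the former H4 beside the methoxymethyl group, and N5-C1 is drawn as a double bond. C3-N7 rises to a double bond. C8-C3 drops to a single bond. C4-C8 rises to a double bond, and C4 on the right is a methylene end with two hydrogens.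

Both levels are run on one set of geometries, from B3LYP-D3(BJ)/def2-SVP; the comparison is of electronic energies in the gas phase; each reaction energy is taken between the reactant and the product, each at its lowest located minimum. The reaction energy of this step is -17.5 kcal/mol at B3LYP-D3(BJ)/def2-SVP, -18.9 kcal/mol at B3LYP-D3(BJ)/def2-TZVP, a shift of -1.4 kcal/mol. Among the 99 steps counted for this class, shifts run from -1.9 kcal/mol to -0.7 kcal/mol in eight cases of ten, with a median of -1.4 kcal/mol; this step, one of those counted, lies inside that span. As to a further step of the class, its reaction energy at B3LYP-D3(BJ)/def2-SVP less 1.4 kcal/mol stands for the one at B3LYP-D3(BJ)/def2-TZVP; 0.7 kcal/mol is the margin (how far that span reaches from its median); the margin is on the shift between the two levels alone, not on how accurate either level is. On this step -17.5 kcal/mol less 1.4 kcal/mol gives -18.9 kcal/mol, which is the value computed at B3LYP-D3(BJ)/def2-TZVP to the tenth; the rule aside, 1.4 kcal/mol separates the value at B3LYP-D3(BJ)/def2-SVP from the value at B3LYP-D3(BJ)/def2-TZVP.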